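Here is today's case, and I want you to read it from the structures alone: `[Cl:3][C:2][Cl:1].CC(C)(c1cccc(C(F)(F)F)c1)[C:6]#[CH:5]>>CC(C)(c1cccc(C(F)(F)F)c1)[C:6]1=[CH:5][C@@:2]1([Cl:3])[Cl:1]`. On seeing them, the forecaster pictured C2 taking density from the triple bond into its empty p orbital. As drawn, from left to right, this step is an addition of a singlet carbene to an alkyne (a cyclopropene forms). Partner A is `[Cl:3][C:2][Cl:1]`, which bears Cl1, C2 and Cl3, and partner B is `[CH:5]#[C:6]C(C)(C)c1cccc(C(F)(F)F)c1`, which bears C5 and C6.

Now read the drawing with me, slowly, and keep your pen down until the numbers arrive. What sits on each end of the triple bond? C5 bears a single hydrogen. C6 carries a quaternary carbon with two methyl groups and an aryl ring, and that ring bears a trifluoromethyl group. On the other side of the arrow, the product is drawn with a three-membered ring, and both chlorines stay on one ring carbon.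

What does that difference between the two ends do to the approach? The forecaster reasoned that an electrophilic carbene should head for C5, the accessible and nucleophilic end. The forecaster argued that the quaternary carbon should shield C6. It concluded that C2-C5 should be the shorter of the two new bonds at the transition state, with C2-C6 noticeably longer.

How high should the barrier be? The forecaster reasoned that the chlorine lone pairs should quiet the carbene by donating into its empty orbital. It judged that an alkyne should react less readily than an alkene. It assumed that the quaternary carbon would insulate the alkyne from the trifluoromethyl group on the distant ring. The forecaster expected a real barrier to the step.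

And the transition state itself? The forecaster inferred that the step should release energy and pass through an early transition state. It expected both new bonds to be still long there.

Now let us turn to the calculation and start at the saddle point. What marks it? The optimised structure has a single imaginary frequency of 233i cm-1. Along the path the bonds change in one stage.

Next question: how long are the two new bonds at that point? Take the terminal end, where the calculation finds a C2-C5 distance of 2.61 Å at the transition state. The forecast of 2.20 Å for C2-C5 is 0.41 Å shorter than the calculated value. Now go to the other end, the one carrying the quaternary carbon, where the structure shows a C2-C6 distance of 2.15 Å. The forecast of 2.50 Å for C2-C6 is 0.35 Å longer than the calculated value. Side by side, C2-C5 at the transition state, 2.61 Å, is longer than C2-C6, 2.15 Å. Where do the same two bonds end up? The product end of the path has a C2-C5 distance of 1.46 Å at the product end of the path and a C2-C6 distance of 1.46 Å. What does the motion over the saddle point look like? Of the stretching of the two forming bonds in the imaginary mode, C2-C6 makes up 76%.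

Lengths are one measure, and bond orders are another. One note on the scale before you use them: bond orders are Wiberg bond orders in the IAO basis and charges are IAO charges, at B3LYP-D3(BJ)/def2-SVP. How far have the new bonds come? In the saddle-point structure you find C2-C5 with a bond order of 0.26 at the transition state and C2-C6 with a bond order of 0.28. The old bonds stay in view as well, with C5-C6 with a bond order of 2.58, Cl3-C2 with a bond order of 1.19 and C2-Cl1 with a bond order of 1.21. The two forming bonds have made 26% of their change in bond order on average. The blind forecast that the transition state would be early holds: the transition state is early.

Which way has charge moved by this point? Begin with the frontier orbitals, which give the HOMO of partner B at -7.2 eV at B3LYP-D3(BJ)/def2-SVP and the LUMO of partner A at -3.4 eV at B3LYP-D3(BJ)/def2-SVP. Pair them across the two partners and you get this comparison: the gap from the HOMO of partner B to the LUMO of partner A at B3LYP-D3(BJ)/def2-SVP, 3.8 eV, is smaller than the gap from the HOMO of partner A to the LUMO of partner B at B3LYP-D3(BJ)/def2-SVP, 6.1 eV. Then come the charges themselves: partner A has taken up 0.13 e of charge at the transition state, and partner B has given up 0.13 e of charge at the transition state.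

Now you are ready for energies. What follows is electronic energy at ωB97M-V/def2-TZVP on geometries from B3LYP-D3(BJ)/def2-SVP in the gas phase wherever nothing else is named, with each barrier counted from the separated molecules. What does it cost to bend each partner? The electronic distortion energy of partner A at B3LYP-D3(BJ)/def2-SVP in the gas phase, 0.3 kcal/mol, is smaller than that of partner B, 3.5 kcal/mol. Next comes an electronic interaction energy of -7.4 kcal/mol between the two distorted partners at the transition state at B3LYP-D3(BJ)/def2-SVP in the gas phase. Over the whole step, the calculation arrives at a reaction energy of -68.0 kcal/mol in electronic energy between the separate, relaxed molecules of the two sides at ωB97M-V/def2-TZVP//B3LYP-D3(BJ)/def2-SVP in the gas phase.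

So how high is the climb? One estimate is a barrier of 3.5 kcal/mol in electronic energy above the separated molecules at ωB97X-D/def2-TZVP//B3LYP-D3(BJ)/def2-SVP in the gas phase. The figure this whole lecture counts from is a barrier of 2.0 kcal/mol in electronic energy above the separated molecules at ωB97M-V/def2-TZVP//B3LYP-D3(BJ)/def2-SVP in the gas phase. The blind forecast of 10.0 kcal/mol for the barrier in electronic energy above the separated molecules at ωB97M-V/def2-TZVP//B3LYP-D3(BJ)/def2-SVP in the gas phase lies 8.0 kcal/mol over the calculated value.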